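We start from the bonds. The reaction on the board is `N#C[C-:7]([N+:4](c1ccccc1)=[CH2:9])[C:1](C(F)(F)F)=[O:5]>>N#C[C:7]1=[C:1](C(F)(F)F)[O:5][CH2:9][N:4]1c1ccccc1`. One new bond has to be made, C9-O5, between the methylene carbon and the carbonyl oxygen, and no bond breaks in the drawing. As the ring closes, C1-O5 drops to a single bond, N4-C9 drops to a single bond, and C7-C1 rises to a double bond. The formal charges on N4 and C7 are gone in the product.

Now the one change. That reaction carries a trifluoromethyl group on C1, as in `[CH2:9]=[N+:4](c1ccccc1)[C-:7](C#N)[C:1](=[O:5])C(F)(F)F`, and its partner carries a cyanomethyl group on the same atom, as in `[CH2:9]=[N+:4](c1ccccc1)[C-:7](C#N)[C:1](=[O:5])CC#N`. The rest stays the same, with the cyano group on C7 and the phenyl group on N4. So the changed group sits on neither end of the new bond. It sits on C1, next to O5, and C1 is itself an atom at which two bonds change their drawn order.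

What does this swap do to the height of the barrier? How long is C9-O5 at each transition state, and how much of that bond has formed there? Where does each member end up?

For all that comes now, energies are given in electronic energy at ωB97M-V/def2-TZVP//B3LYP-D3(BJ)/def2-SVP in the gas phase and a barrier is counted from the reactant at its lowest located minimum, unless something else is named. From the cyanomethyl member to the trifluoromethyl member the barrier in electronic energy above the reactant at its lowest located minimum at ωB97M-V/def2-TZVP//B3LYP-D3(BJ)/def2-SVP in the gas phase goes up by 2.1 kcal/mol, from 5.9 kcal/mol to 8.0 kcal/mol.

We put the two saddle points side by side and look at the gap that has to close. In the optimised structures, C9-O5 at the transition state of the trifluoromethyl member, 2.04 Å, is longer than that bond at the transition state of the cyanomethyl member, 1.97 Å.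

A distance is one measure, and the electrons give us another. In this discussion, by bond order is meant the Wiberg bond order in the IAO basis, at B3LYP-D3(BJ)/def2-SVP. Counted that way, the share of its change in bond order that C9-O5 has made at the transition state of the trifluoromethyl member, 32%, is smaller than that at the transition state of the cyanomethyl member, 38%.

Where do the two saddle points stand on the path as a whole? The transition state is early in both members.

We go on to the end of the path, the ring of `N#CC1=C(C(F)(F)F)OCN1c1ccccc1` and its cyanomethyl counterpart `N#CCC1=C(C#N)N(c2ccccc2)CO1`. The reaction energy in electronic energy between the reactant and the product, each at its lowest located minimum at ωB97M-V/def2-TZVP//B3LYP-D3(BJ)/def2-SVP in the gas phase for the cyanomethyl member, -8.8 kcal/mol, and that for the trifluoromethyl member, -8.5 kcal/mol, are about the same.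

The geometries themselves carry a second pair of barriers. The barrier in electronic energy above the reactant at its lowest located minimum at B3LYP-D3(BJ)/def2-SVP in the gas phase for the cyanomethyl member, 7.8 kcal/mol, is lower than that for the trifluoromethyl member, 9.6 kcal/mol.

Does the barrier go along with the C9-O5 distance at the transition state in this pair?

In this pair the lower barrier in electronic energy above the reactant at its lowest located minimum at ωB97M-V/def2-TZVP//B3LYP-D3(BJ)/def2-SVP in the gas phase goes with the shorter C9-O5 distance at the transition state.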